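The carbons of the bonds to be made and broken carry their atom labels in the reaction as drawn: `O=[C:2]=[CH2:5].[H]/N=C(/C)[CH2:3][CH3:9]>>O=[CH:2][CH3:5].[H]/N=C(/C)[CH:3]=[CH2:9]`. In this step two carbon-hydrogen bonds form, two carbon-hydrogen bonds break, a carbon-carbon single bond becomes a double bond and a carbon-carbon double bond becomes a single bond; the steps of its class, steps that start from two molecules, taken from a public data set and computed anew, all share this pattern of bonds between the same elements. In the steps of one class the same bonds change and the same ones share an atom; the members have at most 10 non-hydrogen atoms.

One reactant is ketene, `[CH2:5]=[C:2]=O`, in which C2 stands between the oxygen and C5, with a double bond to each. C2 bears no hydrogen, and C5 is a methylene end. The other reactant is the imine of butanone, `[H]/N=C(/C)[CH2:3][CH3:9]`. Its imine carbon carries a methyl group, a double bond to a nitrogen bearing one hydrogen, and an ethyl chain made up of C3 and C9. C3, the methylene carbon of that chain, bears H3 and one further hydrogen. C9, the terminal methyl carbon, bears H9 and two further hydrogens. The two hydrogens that change partners stand on neighbouring carbons of the imine and end on neighbouring carbons of the former ketene. C3-H3 breaks and C2-H3 forms. C9-H9 breaks and C5-H9 forms. C3-C9 rises to a double bond, and C5-C2 drops to a single bond. At the saddle point the reacting atoms form a ring of six atoms. The products are acetaldehyde, `[CH3:5][CH:2]=O`, where C2 now bears the former H3 and C5 is a methyl carbon holding the former H9, and the unsaturated imine `[H]/N=C(/C)[CH:3]=[CH2:9]`, where C3 bears one hydrogen and C9 is a methylene end.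

In this class two molecules meet at the saddle point; its barriers here are measured from the separated molecules, at B3LYP-D3(BJ)/def2-SVP, on that level's own geometries and harmonic frequencies, each gas ideal at 1 atm, 298.15 K. From electronic to Gibbs free energy a barrier adds three changes: zero-point energy, thermal enthalpy, and entropy times minus the temperature. In free energy the barrier of this step reads 61.8 kcal/mol, in electronic energy 53.8 kcal/mol: they differ by the correction, +8.0 kcal/mol. At the saddle point the two partners travel and tumble as one body; the free motion that is lost shows in the entropy term, +12.0 kcal/mol by itself. +8.1 kcal/mol is the median correction over 74 of the class's steps, and +7.2 kcal/mol to +9.0 kcal/mol holds four in five of them; the step told here lies inside that range. A margin of 0.9 kcal/mol around the electronic barrier plus 8.1 kcal/mol took in at least four in five of these steps: keep it for a further step. Checked on this step itself: 61.9 kcal/mol from the rule, 61.8 kcal/mol from the calculation, a distance of 0.1 kcal/mol, inside the margin. With the geometries unchanged, a better level, ωB97M-V/def2-TZVP, gives this step an electronic barrier of 65.0 kcal/mol.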